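Can you take me through this ring closure, from the drawing to its barrier?

Gladly; start with the drawing, which labels the reacting atoms: `C=C(/[C:2](C)=[C:5](/C)O)[NH2:7]>>C=C1[C-:2](C)[C@:5](C)(O)[NH2+:7]1`. The steps of one class all share one pattern of changing bonds between the same elements; in this step a carbon-nitrogen bond forms and a carbon-carbon double bond becomes a single bond; the members are steps that start from one molecule, taken from a public data set and computed anew. The class takes in which changing bonds share an atom and leaves out all else in a structure; in size the members go up to 10 non-hydrogen atoms.

Look at the groups on those atoms. C5 carries a methyl group and a hydroxyl group, and C2 carries a methyl group. C2 and C5 share a double bond. C2 is also bonded to an unlabelled carbon, and that carbon bears the amino group, N7, and a double bond to a methylene end. N7 holds two hydrogens in the reactant, and no atom there carries a formal charge. Along the chain, N7 stands two bonds from C2 and three bonds from C5. In the step, C5-N7 forms and C5-C2 drops to a single bond. The product holds a four-membered ring made of N7, C5, C2 and the carbon that carries the methylene end. N7 now bears a formal positive charge, C2 bears a formal negative charge beside its methyl group, and C5, bonded to N7, C2, a methyl group and a hydroxyl group, is a stereocentre as drawn.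

Electronic energies in the gas phase, barriers from the minimum at the reactant end of the path; both levels on geometries from B3LYP-D3(BJ)/def2-SVP. This step's barrier is 63.4 kcal/mol at B3LYP-D3(BJ)/def2-SVP and 61.7 kcal/mol at ωB97M-V/def2-TZVP: it moves by -1.7 kcal/mol. For that change the class's median is -0.5 kcal/mol over 96 steps computed alike; eight of ten lie between -3.4 kcal/mol and +2.8 kcal/mol; this step lies inside that span. The class's median move is small, -0.5 kcal/mol, so it is the allowance that counts; for a next step of this class computed alike, add the class's median to its barrier at B3LYP-D3(BJ)/def2-SVP and allow 3.3 kcal/mol either way for the barrier at ωB97M-V/def2-TZVP: in the class itself that held for eight of ten or more of the steps. Taken as it is, this step's barrier at B3LYP-D3(BJ)/def2-SVP misses the one at ωB97M-V/def2-TZVP by 1.7 kcal/mol; the class's median added gives a sum of 62.9 kcal/mol, 1.2 kcal/mol away: within the allowance. The 96 steps counted include this step.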